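`CC[N:8]=[N+:3]=[N-:5].CCOC[C:9]#[CH:4]`

How high is the barrier of this step at each level of theory, on one set of structures?

Five atoms make up the ring in which the bonds change at the saddle point, N8, N3, N5, C9 and C4, in the reaction `CC[N:8]=[N+:3]=[N-:5].CCOC[C:9]#[CH:4]>>CCOC[c:9]1[n:5][n:3][n:8](CC)[cH:4]1`. As drawn, from left to right, this step is a 1,3-dipolar cycloaddition of an azide to an alkyne. In the azide `CC[N:8]=[N+:3]=[N-:5]`, N8 carries the ethyl group, N3 the positive formal charge and N5 the negative one. In the alkyne `[CH:4]#[C:9]COCC`, C4 is the terminal carbon with its hydrogen and C9 carries the ethoxymethyl group. Two bonds form, N8-C4 and N5-C9. The product `CCOC[c:9]1[cH:4][n:8](CC)[n:3][n:5]1` keeps the ethyl group on N8 and the ethoxymethyl group on C9.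

The saddle point and the minima on both sides were optimised at B3LYP-D3(BJ)/def2-SVP, and every other level is a single point on those structures. What does going to each other level do to the barrier, and what is the barrier at each? What becomes of the reaction energy?

Here the level is B3LYP-D3(BJ)/def2-SVP in the gas phase, energies are told in electronic energy and a barrier is measured from the separated molecules, save where something else is named.

With the basis set held, going from B3LYP-D3(BJ)/def2-SVP to B3LYP/def2-SVP//B3LYP-D3(BJ)/def2-SVP, in electronic energy in the gas phase, raises the barrier, counted from the separated molecules, by 5.9 kcal/mol. Now the basis set changes. In one case, going from B3LYP-D3(BJ)/def2-SVP to B3LYP-D3(BJ)/6-31G(d)//B3LYP-D3(BJ)/def2-SVP, in electronic energy in the gas phase, moves the barrier, counted from the separated molecules, by 1.0 kcal/mol: the two values count as about the same. In the other, going from B3LYP-D3(BJ)/def2-SVP to B3LYP-D3(BJ)/def2-TZVP//B3LYP-D3(BJ)/def2-SVP, in electronic energy in the gas phase, raises the barrier, counted from the separated molecules, by 3.9 kcal/mol. Two levels remain, each with a functional and a basis set of its own. Of these two, going from B3LYP-D3(BJ)/def2-SVP to M06-2X/6-31G(d)//B3LYP-D3(BJ)/def2-SVP, in electronic energy in the gas phase, raises the barrier, counted from the separated molecules, by 3.6 kcal/mol. Then, going from B3LYP-D3(BJ)/def2-SVP to ωB97X-D/6-311+G(d,p)//B3LYP-D3(BJ)/def2-SVP, in electronic energy in the gas phase, raises the barrier, counted from the separated molecules, by 5.5 kcal/mol.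

What, then, are the barriers themselves? Keeping the structures of the saddle point and of the minima on both sides as B3LYP-D3(BJ)/def2-SVP gave them, the barrier in electronic energy above the separated molecules in the gas phase is 13.4 kcal/mol at B3LYP-D3(BJ)/def2-SVP, 19.3 kcal/mol at B3LYP/def2-SVP, 12.4 kcal/mol at B3LYP-D3(BJ)/6-31G(d), 17.3 kcal/mol at B3LYP-D3(BJ)/def2-TZVP, 17.0 kcal/mol at M06-2X/6-31G(d) and 18.9 kcal/mol at ωB97X-D/6-311+G(d,p).

Now the reaction energies, in the same order of levels, beginning with the level of the geometry. The step has a -76.9 kcal/mol reaction energy between the separate, relaxed molecules of the two sides, in electronic energy at B3LYP-D3(BJ)/def2-SVP in the gas phase. Beside it stands a -71.5 kcal/mol reaction energy between the separate, relaxed molecules of the two sides, in electronic energy at B3LYP/def2-SVP//B3LYP-D3(BJ)/def2-SVP in the gas phase. The next value is a -77.9 kcal/mol reaction energy between the separate, relaxed molecules of the two sides, in electronic energy at B3LYP-D3(BJ)/6-31G(d)//B3LYP-D3(BJ)/def2-SVP in the gas phase. After that comes a -68.7 kcal/mol reaction energy between the separate, relaxed molecules of the two sides, in electronic energy at B3LYP-D3(BJ)/def2-TZVP//B3LYP-D3(BJ)/def2-SVP in the gas phase. The calculation then assigns the step a -81.9 kcal/mol reaction energy between the separate, relaxed molecules of the two sides, in electronic energy at M06-2X/6-31G(d)//B3LYP-D3(BJ)/def2-SVP in the gas phase. The list closes with a -77.9 kcal/mol reaction energy between the separate, relaxed molecules of the two sides, in electronic energy at ωB97X-D/6-311+G(d,p)//B3LYP-D3(BJ)/def2-SVP in the gas phase.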